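`CC(=O)/[CH:2]=[N+:9](/C)[O-:7].CCO[C:8]#[CH:4]>>CCO[C:8]1=[CH:4][C@H:2](C(C)=O)[N:9](C)[O:7]1`

`CC/[CH:2]=[N+:9](/C)[O-:7].CCO[C:8]#[CH:4]>>CCO[C:8]1=[CH:4][C@H:2](CC)[N:9](C)[O:7]1`

Taken from left to right as drawn, each of the two reactions is a 1,3-dipolar cycloaddition of a nitrone to an alkyne.

One group separates the two structures: C2 of the nitrone carries an acetyl group in the acetyl member and an ethyl group in the ethyl member. On the left-hand side of each reaction stand two separate molecules. One is the nitrone, with a double bond C2-N9, a methyl group and O7 on N9, a formal plus charge on N9 and a formal minus charge on O7. The other is the alkyne, its triple bond C4-C8 carrying a hydrogen on C4 and an ethoxy group on C8. On the right-hand side stands one neutral molecule, a ring of five atoms: C2, C4, C8, O7, N9. Two bonds are new there, C2-C4 and O7-C8. C2-N9 drops to a single bond and C4-C8 drops to a double bond. As drawn, no bond between labelled atoms is gone altogether. The changed group stands directly on C2, an atom whose bonds change: on the left-hand side at the carbon end of the double bond to N9, on the right-hand side on the ring carbon between C4 and N9.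

Only the level changes; the reaction energies stay electronic and in the gas phase; right-hand side less left-hand side, taken between the separate, relaxed molecules of the two sides: that is either member's reaction energy; which member has the lower, that is the more negative, reaction energy is said only for differences above 1.0 kcal/mol; the four numbers rest on the structures optimised at B3LYP-D3(BJ)/def2-SVP.

The reaction energies at B3LYP-D3(BJ)/def2-SVP are -56.8 kcal/mol (the acetyl member) and -58.7 kcal/mol (the ethyl member); the difference comes to 1.9 kcal/mol, and the lower value belongs to the ethyl member.

The acetyl member's reaction energy at ωB97M-V/def2-TZVP amounts to -61.7 kcal/mol, the ethyl member's to -60.8 kcal/mol; the two differ by 0.9 kcal/mol: too close to call.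

The difference, the ethyl member's reaction energy less the acetyl member's, is itself a reaction energy: that of a formal exchange, the ethyl member's reaction run forwards and the acetyl member's run backwards.

Between B3LYP-D3(BJ)/def2-SVP and ωB97M-V/def2-TZVP the shifts in reaction energy are -4.9 kcal/mol for the acetyl member, -2.1 kcal/mol for the ethyl member; that takes the difference from -1.9 kcal/mol to +0.9 kcal/mol: a change of 2.8 kcal/mol.

For 474 counted pairs from 451 reactions of the class, one reaction energy shifts by 1.0 kcal/mol and a pair's difference by 0.7 kcal/mol (median sizes); in eight pairs out of ten the difference changes by 1.9 kcal/mol at most; of 310 pairs with a lower member at B3LYP-D3(BJ)/def2-SVP, that member is still the lower at ωB97M-V/def2-TZVP in 280, the other one in 1, and the call is too close in 29; this pair is one of the pairs counted for the class.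

If a further pair from the class is to be judged, the difference at B3LYP-D3(BJ)/def2-SVP serves as the estimate at ωB97M-V/def2-TZVP, to within 1.9 kcal/mol eight times out of ten; in 280 of the 310 ranked pairs the lower member stays the same; a difference changes by 0.7 kcal/mol in the median, a reaction energy on its own shifts by 1.0 kcal/mol: more, though not twice as much; the 1.9 kcal/mol reflects how the differences scatter, not how accurate either level is.

Carried over unchanged, this pair's difference would be off by 2.8 kcal/mol, outside the 1.9 kcal/mol allowed; and a ranking is possible at B3LYP-D3(BJ)/def2-SVP (the ethyl member lower) but not at ωB97M-V/def2-TZVP.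

How often such an estimate holds was counted on some computed cases of the class; for further cases it may hold less often.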